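`CC(C)[C:8]#[N+:3][CH-:9][C:10](C)=[C:7](C)[CH3:4]>>CC(C)/[CH:8]=[N:3]/[CH:9]=[C:10](/C)[C:7](C)=[CH2:4]`

`C[C:7]([CH3:4])=[C:10](C)[CH-:9][N+:3]#[C:8]C#N>>C[C:7](=[CH2:4])/[C:10](C)=[CH:9]\[N:3]=[CH:8]\C#N`

The two reactions drawn here belong to one class: read from left to right, each is a [1,6] shift of hydrogen from a methyl group, cis to the dipole on the far carbon of the vinyl group, to the nitrile carbon of a C-vinyl nitrile ylide, giving a 2-azatriene.

In both reactions the same chain of atoms reacts. C8 is the nitrile carbon, triple-bonded to N3, which bears a positive formal charge. N3 is bonded to C9, the carbon with the negative formal charge, and C9 is bonded to C10. C10 carries a methyl group and a double bond to C7, and C7 carries a second methyl group besides C4, the methyl carbon that holds H4. In the same step, for both members, H4-C8 forms and H4-C4 breaks, moving H4 from C4 to C8. As drawn, C4-C7 rises to a double bond, C10-C9 rises to a double bond, C7-C10 drops to a single bond, and the triple bond of the nitrile unit becomes a double bond. The one group that differs stands on C8: an isopropyl group in the isopropyl member, a cyano group in the cyano member. In each member that group is bonded directly to an atom that gains a bond, at the other end of the chain from C4. Each product is a neutral azatriene with a terminal methylene at C4, and C8 carries the former H4 and the varied group.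

The geometries come from B3LYP-D3(BJ)/def2-SVP for both levels; the zero of both barriers is the reactant at its lowest located minimum; the numbers compared are electronic energies in the gas phase; a gap is called only where it is larger than 1.0 kcal/mol. At B3LYP-D3(BJ)/def2-SVP the barrier is 12.2 kcal/mol for the isopropyl member and 13.9 kcal/mol for the cyano member: the two lie 1.7 kcal/mol apart, and the isopropyl member has the lower barrier. At ωB97M-V/def2-TZVP one finds a barrier of 14.6 kcal/mol for the isopropyl member and of 16.6 kcal/mol for the cyano member, a gap of 2.0 kcal/mol with the isopropyl member as the lower. The barriers move by +2.4 kcal/mol for the isopropyl member and by +2.7 kcal/mol for the cyano member between B3LYP-D3(BJ)/def2-SVP and ωB97M-V/def2-TZVP; the gap between the two, counted as the cyano member's barrier less the isopropyl member's, changes from +1.7 kcal/mol to +2.0 kcal/mol, by 0.3 kcal/mol. Over 123 counted pairs, made of 113 reactions of this class, barriers move by 2.9 kcal/mol in the median, gaps by 0.4 kcal/mol, each taken without its sign; in eight of ten pairs the gap moves by 0.7 kcal/mol at most; of the 40 pairs with a called gap at B3LYP-D3(BJ)/def2-SVP the order is the same at ωB97M-V/def2-TZVP for 31, the other way round for none and too close to call for 9; the class's count takes in this pair too. Where a further pair of the class comes in, carry the gap over from B3LYP-D3(BJ)/def2-SVP to ωB97M-V/def2-TZVP unchanged and allow 0.7 kcal/mol, which covers eight cases of ten; the barriers themselves move at least twice as far: 2.9 kcal/mol in the median against 0.4 kcal/mol; these numbers are on the change of level alone, not on how true either level is. With 0.3 kcal/mol, the move of this pair's gap lies within the allowance of 0.7 kcal/mol; the pair's order holds: the isopropyl member has the lower barrier at B3LYP-D3(BJ)/def2-SVP and at ωB97M-V/def2-TZVP.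

How often such an estimate holds was counted on some computed cases of the class; for further cases it may hold less often.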